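The difluoromethyl member reacts as drawn in `CC[B:8](CC)[CH2:9][C:3](C(F)F)=[O:7]>>CC[B:8](CC)[O:7][C:3](C(F)F)=[CH2:9]`, and the 3-furyl member starts from `CC[B:8](CC)[CH2:9][C:3](=[O:7])c1ccoc1`. In both molecules B8 carries two ethyl groups and is bonded to C9, and C9 is bonded to the carbonyl carbon C3, which bears O7. Boron passes from carbon to oxygen: B8-O7 forms and B8-C9 breaks. C3-O7 drops to a single bond, and C9-C3 rises to a double bond.

The one change stands on C3, which holds a difluoromethyl group in one member and a 3-furyl ring in the other. C3 gains no bond to boron and loses none, yet it is the direct neighbour of both C9 and O7. The varied group therefore sits next to the two atoms between which boron travels. Does this swap touch the barrier, and in which direction?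

Here the level is ωB97M-V/def2-TZVP//B3LYP-D3(BJ)/def2-SVP in the gas phase, energies are told in electronic energy and a barrier is measured from the reactant at its lowest located minimum, save where something else is named. From the 3-furyl member to the difluoromethyl member the barrier in electronic energy above the reactant at its lowest located minimum at ωB97M-V/def2-TZVP//B3LYP-D3(BJ)/def2-SVP in the gas phase goes up by 4.9 kcal/mol, from 7.6 kcal/mol to 12.5 kcal/mol.

What do the two transition states look like? The bond orders are of Wiberg's kind, in the IAO basis and the charges are IAO charges, at B3LYP-D3(BJ)/def2-SVP.

C9 is the atom that gives up boron, and C3 is its neighbour. How far has the breaking bond come in each member? The share of its change in bond order that B8-C9 has made at the transition state of the difluoromethyl member, 39%, is smaller than that at the transition state of the 3-furyl member, 45%.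

Then the forming bond and the atoms at either end of the boron transfer. The two members are about the same in the share of its change in bond order that B8-O7 has made, the charge on B8 and the charge on C9, all at the transition state.

How do the two bonds stand against each other inside each member? B8-O7 is further along than B8-C9 at the transition state of the difluoromethyl member, and B8-O7 is further along than B8-C9 at the transition state of the 3-furyl member.

O7 is the remaining reacting atom, bonded to C3 throughout. What charge does it carry at the saddle point? The charge on O7 at the transition state of the difluoromethyl member, -0.34 e, is more positive than that at the transition state of the 3-furyl member, -0.37 e.

Where on the path does the saddle point stand? The transition state is central in both members.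

Where does the step end, once boron sits on O7 and the new carbon-carbon double bond is in place? The reaction energy in electronic energy between the reactant and the product, each at its lowest located minimum at ωB97M-V/def2-TZVP//B3LYP-D3(BJ)/def2-SVP in the gas phase for the 3-furyl member, -15.8 kcal/mol, is higher than that for the difluoromethyl member, -18.4 kcal/mol.

One question about the barriers is still open: how far does the gap between the members hang on the method? The barrier in electronic energy above the reactant at its lowest located minimum at B3LYP-D3(BJ)/def2-SVP in the gas phase for the difluoromethyl member, 15.1 kcal/mol, is higher than that for the 3-furyl member, 8.2 kcal/mol.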